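`C[C:4](=O)[N:5](C)[NH:7][OH:8]`

Student: If a paper quotes one barrier for this fragmentation, how far does that number depend on the level named beside it?

Tutor: Start with the ring in which the bonds change. At the saddle point the reacting atoms H8, O8, N7, N5 and C4 form a ring of five atoms. Now read the reactant, `C[C:4](=O)[N:5](C)[NH:7][OH:8]`. The acetyl carbon C4 is bonded to N5, N5 carries a methyl group and is bonded to N7, N7 is bonded to O8, and O8 holds H8. The products are `C/[N:5]=[NH+:7]/[O-:8]` and `C[CH:4]=O`. In the aldehyde, the former H8 is attached to C4, so C4-H8 forms, while O8-H8 breaks and N5-C4 breaks. In the other fragment N5-N7 rises to a double bond, N7 is drawn with a positive formal charge and O8 with a negative one. The whole step reads `C[C:4](=O)[N:5](C)[NH:7][OH:8]>>C/[N:5]=[NH+:7]/[O-:8].C[CH:4]=O`.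

The saddle point and the minima on both sides of it were optimised at B3LYP-D3(BJ)/def2-SVP; every other level here is a single point on those geometries. Two questions are open. What does the dispersion term do to the barrier? And what does the move to ωB97M-V/def2-TZVP do to it?

Before any energy, the convention: unless something else is named, an energy here is an electronic energy at B3LYP-D3(BJ)/def2-SVP in the gas phase, and a barrier is counted from the minimum at the reactant end of the path.

Take the shifts in turn, beginning with the level that shares its name with the geometry's own apart from the dispersion term. The calculation finds that at B3LYP-D3(BJ)/def2-SVP, in electronic energy, the D3(BJ) dispersion term moves the barrier, counted from the minimum at the reactant end of the path, by 0.1 kcal/mol, which counts as about the same. Next comes the level with the other name and the other basis set: going from B3LYP-D3(BJ)/def2-SVP to ωB97M-V/def2-TZVP//B3LYP-D3(BJ)/def2-SVP, in electronic energy in the gas phase, raises the barrier, counted from the minimum at the reactant end of the path, by 8.4 kcal/mol.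

How high, then, is the barrier itself at each of these levels? For this one saddle point, on the geometries optimised at B3LYP-D3(BJ)/def2-SVP, the saddle point's and those of the minima on both sides, the barrier in electronic energy above the minimum at the reactant end of the path in the gas phase comes to 67.1 kcal/mol at B3LYP-D3(BJ)/def2-SVP, 67.0 kcal/mol at B3LYP/def2-SVP and 75.5 kcal/mol at ωB97M-V/def2-TZVP.

What about the energy between the two ends of the path? The geometry's own level yields a 26.5 kcal/mol reaction energy in electronic energy between the minima at the two ends of the path at B3LYP-D3(BJ)/def2-SVP in the gas phase. With the dispersion term left out, the same two minima show a 25.0 kcal/mol reaction energy in electronic energy between the minima at the two ends of the path at B3LYP/def2-SVP//B3LYP-D3(BJ)/def2-SVP in the gas phase. The third level assigns to them a 30.7 kcal/mol reaction energy in electronic energy between the minima at the two ends of the path at ωB97M-V/def2-TZVP//B3LYP-D3(BJ)/def2-SVP in the gas phase.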